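`C[Si](C)(C)C[N:8]1[CH2:2][CH2:5][C:7]1=O`

The bonds to look at are C5-C7 and C2-N8, in this reaction: `C[Si](C)(C)C[N:8]1[CH2:2][CH2:5][C:7]1=O>>C[Si](C)(C)C[N:8]=[C:7]=O.[CH2:2]=[CH2:5]`. The step drawn here, read from left to right, is a [2+2] cycloreversion of a beta-lactam to an alkene and an isocyanate. The reactant `C[Si](C)(C)C[N:8]1[CH2:2][CH2:5][C:7]1=O` is a four-membered cyclic amide. Its ring runs from the nitrogen N8 through the methylene carbons C2 and C5 to the carbonyl carbon C7, which is joined back to N8. C7 carries the carbonyl oxygen. N8 carries a trimethylsilylmethyl group: a methylene carbon joined to a silicon atom that bears three methyl groups. C2 and C5 each carry two hydrogens. Two bonds break, both in the ring: C5-C7, between a methylene carbon and the carbonyl carbon, and C2-N8, between the other methylene carbon and the nitrogen. These two lie opposite each other in the ring, and their loss parts it into a unit of C2 and C5 and a unit of N8 and C7. No pair of atoms is bonded on the product side that was unbonded in the reactant: the new double bonds stand where single bonds stood. C2-C5 rises to a double bond, and the two methylene carbons make up ethylene, `C=C`. N8-C7 rises to a double bond, and C7 then stands between two double bonds, one to N8 and one to its oxygen, in the isocyanate `C[Si](C)(C)CN=C=O`.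

The level is B3LYP-D3(BJ)/def2-SVP in the gas phase, for geometries and harmonic frequencies too; a reaction energy here is the product side's energy less the reactant side's, taken between the separate, relaxed molecules of the two sides; in this class one molecule becomes two; free energies are for ideal gases at 298.15 K, each species at 1 atm. In electronic energy the reaction energy is 21.1 kcal/mol, in free energy 4.3 kcal/mol: this step's correction comes to -16.8 kcal/mol. -13.8 kcal/mol is the entropy term by itself: splitting one molecule into two trades vibration for translation and rotation; beside the entropy term stands -3.0 kcal/mol of zero-point energy and thermal enthalpy. Across all classes, over 8,144 computed steps in which one molecule becomes two (none larger than 24 non-hydrogen atoms), the middle one of the corrections is -15.1 kcal/mol; four in five stay between -17.1 kcal/mol and -13.3 kcal/mol; where no class is known, take 15.1 kcal/mol off the electronic reaction energy and keep a margin of 2.0 kcal/mol. The margin is too narrow for some kinds of splitting, though, which take off about 18 kcal/mol. Within the class, over 46 counted steps, the correction has its median at -16.8 kcal/mol; -17.9 kcal/mol to -16.2 kcal/mol holds four of five; this step lies inside that range. On a further step of the class the estimate of the reaction energy in free energy is its electronic reaction energy less 16.8 kcal/mol, give or take 1.1 kcal/mol, as far as that range reaches from the median; both margins are on the correction between the two kinds of energy, neither on the level's own error. Worked on this step, the rule by the count of molecules gives 6.0 kcal/mol; computed: 4.3 kcal/mol; 1.7 kcal/mol apart, inside the count's margin of 2.0 kcal/mol. The class's rule on this step: 21.1 kcal/mol less 16.8 kcal/mol gives 4.3 kcal/mol, which is the computed value to the tenth; the nearer estimate is the class's.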